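What does this cation do when the two ends of its chain meet, and how high is the barrier to that ring closure?

Start with the groups on the atoms that react, in `CC(C)(C)/[C:9]([CH+][CH:2]=[CH2:6])=[CH:5]\Cl>>CC(C)(C)[C:9]1=C[CH+:2][CH2:6][C@@H:5]1Cl`. C5 carries a chlorine atom and one hydrogen. C9, its neighbour, carries a tert-butyl group. C6 is a methylene end, and C2, its neighbour, bears one hydrogen. The step drawn here, read from left to right, is a 4 pi electrocyclic ring closure of a pentadienyl cation.

The reactant is an open chain of five carbons, running C6, C2, an unlabelled carbon, C9, C5. C6-C2 is drawn as a double bond, and so is C9-C5. The unlabelled carbon between them bears one hydrogen and, as drawn, the formal positive charge, with a double bond on either side of its two neighbours. The tert-butyl group stands on the chain at C9, directly beside that charged carbon. The chlorine-bearing C5 is one terminus of the chain and the methylene C6 is the other, and the reactant has no bond between them.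

In the step, C6-C5 forms as the new bond. C6-C2 drops to a single bond, and C9-C5 drops to a single bond. No bond breaks. The product is a ring of five carbons in which C5 bears the chlorine and is drawn as a stereocentre, C6 is a ring methylene, the one double bond runs from the tert-butyl carbon of the ring to the unlabelled carbon, and the formal positive charge is drawn on C2.

Geometries from B3LYP-D3(BJ)/def2-SVP; on them electronic energies in the gas phase, barriers from the reactant at its lowest located minimum. The barrier of this step: 8.8 kcal/mol at B3LYP/def2-SVP; 6.9 kcal/mol at B3LYP-D3(BJ)/def2-SVP; the move, -1.9 kcal/mol. In its class, 188 steps computed alike, the same change comes to -1.3 kcal/mol in the median and to between -2.4 kcal/mol and -0.2 kcal/mol in eight of ten: this step lies inside that span. A next step of this class computed alike: its barrier at B3LYP/def2-SVP plus the class's median, give or take 1.1 kcal/mol, is what to expect at B3LYP-D3(BJ)/def2-SVP: it held in eight of ten or more of these steps. On this step itself 8.8 kcal/mol with the median added gives 7.5 kcal/mol, 0.6 kcal/mol from the 6.9 kcal/mol at B3LYP-D3(BJ)/def2-SVP: within that allowance; with nothing added the two barriers lie 1.9 kcal/mol apart; this step is itself among the 188 steps counted.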